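Which bonds change when these two molecules react, and how high is the barrier?

Good question, and the groups on the reacting atoms are the place to begin, so here is the reaction as drawn: `CC[CH:1]=[C:4]=O.FC(F)(F)c1cccc([CH:5]=[O:3])c1>>CC[C@H:1]1[C:4](=O)[O:3][C@@H:5]1c1cccc(C(F)(F)F)c1`. The step drawn here, read from left to right, is a [2+2] cycloaddition of a ketene with a carbonyl compound to a beta-lactone.

Start with the ketene, `CC[CH:1]=[C:4]=O`. Its central carbon, C4, carries no hydrogen and no carbon group of its own: it has a double bond to C1 and a double bond to an oxygen atom. C1, at the other end of that double bond, carries one hydrogen and an ethyl group.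

Now the partner, `FC(F)(F)c1cccc([CH:5]=[O:3])c1`, an aldehyde. Its carbonyl group is made up of C5 and O3. C5 carries one hydrogen and a phenyl ring, and that ring has a trifluoromethyl group in the meta position relative to C5.

Next, the bonds. Two bonds form. C1-C5 is a new bond that joins the ethyl-bearing carbon of the ketene to the aldehyde carbon. C4-O3 is a new bond that joins the central carbon of the ketene to the aldehyde oxygen. In the same step, C1-C4 drops to a single bond, and C5-O3 drops to a single bond. The double bond from C4 to its own oxygen atom stays as drawn.

What is new in the product is a four-membered ring made up of C1, C4, O3 and C5. C1 now bears its hydrogen and ethyl group inside that ring framework, C5 its hydrogen and substituted phenyl ring, and C4 the carbonyl oxygen, while O3 is the ring oxygen. C1 and C5 are both drawn as stereocentres.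

In this class two molecules meet at the saddle point; level, geometries and harmonic frequencies: B3LYP-D3(BJ)/def2-SVP, gas phase; both barriers count from the separated molecules. The energy that vibrations keep at absolute zero, the zero-point energy, differs between starting point and saddle point: that difference is added. 16.2 kcal/mol in electronic energy, 17.6 kcal/mol with zero-point energy: a correction of +1.4 kcal/mol. Four in five of 380 counted reactions of the class show a correction from +1.2 kcal/mol to +1.9 kcal/mol, median +1.6 kcal/mol. For a further reaction of the class: its electronic barrier plus 1.6 kcal/mol, margin 0.4 kcal/mol: enough in at least four of five counted reactions. 16.2 kcal/mol plus 1.6 kcal/mol makes 17.8 kcal/mol; computed: 17.6 kcal/mol; the gap, 0.2 kcal/mol, lies inside the margin.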